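`CC[C:2]#[N+:3][CH2-:1].C1CO[CH:4]=[CH:9]C1>>CC[C:2]1=[N:3][CH2:1][C@@H:4]2OCCC[C@H:9]12`

`C[C:2]#[N+:3][CH2-:1].C1CO[CH:4]=[CH:9]C1>>C[C:2]1=[N:3][CH2:1][C@@H:4]2OCCC[C@H:9]12`

Read from left to right, both reactions drawn here are of one class: each is a 1,3-dipolar cycloaddition of a nitrile ylide to an alkene.

Same in both: the alkene partner, a six-membered ring of five carbons and one oxygen with one carbon-carbon double bond, C9-C4. C4 is the alkene carbon bonded to the ring oxygen; C9 is bonded to a ring methylene. Also the same: the core of the ylide, a chain of three atoms, C1, N3 and C2. C1 is a methylene end with the formal negative charge, N3 has the formal positive charge, and C2 is triply bonded to N3.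

Two bonds form, in both reactions alike: C2-C9 forms at one end of the chain, C1-C4 at the other. C9-C4 drops to a single bond, C2-N3 drops to a double bond, and no bond is drawn as breaking.

The one changed group sits on C2: the ethyl member has an ethyl group there, the methyl member a methyl group. Note for later: that puts the group directly on an atom that gains a bond.

Products: fused bicycles. The new five-membered ring consists of C1, N3, C2, C9 and C4, holds one carbon-nitrogen double bond, and shares C9-C4 with the oxygen ring.

Electronic energy and the gas phase apply to every barrier here; one set of geometries, from B3LYP-D3(BJ)/def2-SVP, serves both levels; at 1.0 kcal/mol or less a gap counts as too close to call; the two barriers have the same kind of zero: the separated molecules.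

At B3LYP-D3(BJ)/def2-SVP the barrier is 8.7 kcal/mol for the ethyl member and 9.8 kcal/mol for the methyl member; the gap is 1.1 kcal/mol, and the lower barrier is the ethyl member's.

For the ethyl member the barrier at ωB97M-V/def2-TZVP is 11.9 kcal/mol, for the methyl member it is 13.2 kcal/mol; the gap is 1.3 kcal/mol, and the lower barrier is the ethyl member's.

Going from B3LYP-D3(BJ)/def2-SVP to ωB97M-V/def2-TZVP, the barrier of the ethyl member moves by +3.2 kcal/mol, that of the methyl member by +3.4 kcal/mol; with its sign, as the methyl member's barrier less the ethyl member's, the gap reads +1.1 kcal/mol and then +1.3 kcal/mol: a move of 0.2 kcal/mol.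

For the 84 pairs counted in this class, which 96 reactions make up, the sizes of the moves have these medians: 2.8 kcal/mol for a barrier, 0.2 kcal/mol for a gap; for eight of ten gaps the move is 0.5 kcal/mol or less; where the gap is called at B3LYP-D3(BJ)/def2-SVP, in 57 pairs, the order holds at ωB97M-V/def2-TZVP in 56, turns in none and is too close to call in 1; this pair is among those counted.

Turning to a further pair of the class, the gap at B3LYP-D3(BJ)/def2-SVP stands for the gap at ωB97M-V/def2-TZVP, give or take 0.5 kcal/mol in eight cases of ten; against a gap's 0.2 kcal/mol, a barrier's own median move is 2.8 kcal/mol: twice as much or more; how true either level is lies outside these numbers.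

Here the gap moves by 0.2 kcal/mol, which is within the allowance of 0.5 kcal/mol; the order of the two holds, with the ethyl member the lower at B3LYP-D3(BJ)/def2-SVP as at ωB97M-V/def2-TZVP.

How often such an estimate holds was counted on some computed cases of the class; for further cases it may hold less often.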